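`[CH2:5]=[N+:3]=[N-:9].COC[C:7](C)=[S:8]`

The ring of reacting atoms at the saddle point of this step has five members, C5, N3, N9, C7 and S8, and they can be read off the reaction as drawn: `[CH2:5]=[N+:3]=[N-:9].COC[C:7](C)=[S:8]>>COC[C@:7]1(C)[N:9]=[N:3][CH2:5][S:8]1`. As drawn, from left to right, this step is a 1,3-dipolar cycloaddition of a diazo compound to a thiocarbonyl group.

The diazo compound, `[CH2:5]=[N+:3]=[N-:9]`, is a chain of three heavy atoms. C5 is a methylene end that carries two hydrogens. N3, in the middle of the chain, bears the formal positive charge, and N9, the terminal nitrogen, bears the formal negative charge. The other partner, `COC[C:7](C)=[S:8]`, is a thioketone: C7 is double-bonded to S8 and carries two carbon groups, a methyl group and a methoxymethyl group. S8 is a terminal atom and bears no substituent.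

Two bonds form, and each joins an end of one partner to an end of the other. The new bond C5-S8 links the methylene carbon to sulfur, and the new bond N9-C7 links the terminal nitrogen to the thiocarbonyl carbon. In the drawn product, C5-N3 drops to a single bond, and S8-C7 drops to a single bond as well. N3-N9 is drawn as a double bond on both sides of the arrow. N3 and N9 carry no formal charge in the product.

The product, `COC[C@:7]1(C)[N:9]=[N:3][CH2:5][S:8]1`, is a neutral five-membered ring, and going round it one meets S8, C5, N3, N9 and C7 in turn. C5 remains a methylene group, now lying between N3 and S8. C7 is bonded to S8, N9, the methyl group and the methoxymethyl group, so it carries four different substituents, and it is drawn with one defined configuration. The ether oxygen of the methoxymethyl group stands outside the ring, attached to the methylene carbon that sits on C7. Every substituent other than hydrogen on the reacting atoms sits on C7.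

Energies are electronic, at B3LYP-D3(BJ)/def2-SVP in the gas phase, counted from the complex of the two partners; how far a bond has come means the share made of its change in Wiberg bond order between the path's two ends. This step's barrier is 7.3 kcal/mol and its reaction energy -24.5 kcal/mol. The saddle point has C5-S8 at 2.48 Å (bond order 0.32) and N9-C7 at 2.27 Å (bond order 0.28). 31%: so far, on the mean, the two forming bonds have come at the saddle point; over 49 steps of the class, computed alike, the median is 31%, and the middle eight tenths run from 27% to 37%: this step lies inside that span. Up to a reaction energy of -23.1 kcal/mol, their median, these steps make up the more downhill half, with saddle points at a median of 28%; the other half at 36%: in this class the bonds have come less far at the saddle points of the more downhill steps; this step is of the more downhill half. Three classes, computed alike and ordered by their median reaction energies, each with that median and, behind it, the median of how far the bonds have come at its saddle points: 129 steps of the kind a 1,3-dipolar cycloaddition of a nitrile oxide to an alkyne: -76.2 kcal/mol, 18%; this step's own class, 49 steps: -23.1 kcal/mol, 31%; 36 steps of the kind a [2+2] cycloreversion of a beta-lactam to an alkene and an isocyanate: +13.8 kcal/mol, 66%. Eight of ten or more of the steps of this step's class keep within 6 points of its median; allow for as much on a next step of the class; less far the more downhill that next step is.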